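Which bonds change in the step `C[C@@H:4]1[CH:2]=[C:5](c2cccc([N+](=O)[O-])c2)[CH2:6][N:7]=[N:8]1>>C/[CH:4]=[CH:2]/[C:5](c1cccc([N+](=O)[O-])c1)=[CH2:6].[N:7]#[N:8]`, and where does its computed barrier stand among the steps of its class? As drawn, from left to right, this step is a retro-Diels-Alder loss of dinitrogen from a 3,6-dihydropyridazine to a diene. C4 carries a methyl group and a hydrogen and is a stereocentre as drawn. C6 is a methylene carbon, with two hydrogens. Next to C6 stands C5, which bears a phenyl ring with a nitro group meta to the point of attachment. C2, the other ring neighbour of C5, bears one hydrogen and is bonded to C4. The reactant is a six-membered ring of four carbons and two nitrogens, with one double bond between C2 and C5 and another between N7 and N8. The product side holds two molecules: the diene, an open chain of C4, C2, C5 and C6 with the methyl group on C4 and the aryl ring on C5, and dinitrogen, made of N7 and N8. Two bonds break: C4-N8 and C6-N7. C4-C2 rises to a double bond, drawn trans, with the methyl group and C5 on opposite sides. C5-C6 rises to a double bond, and C6 is the methylene end of the diene. C2-C5 drops to a single bond. N7-N8, drawn double in the reactant, is a triple bond in dinitrogen. C4, as an alkene carbon of the diene, is no stereocentre. The structures are the gas-phase ones throughout, and a solvent model is laid on them in single-point calculations; barriers are heights above the reactant at its lowest located minimum; barriers are told in electronic energy, at B3LYP-D3(BJ)/def2-SVP. The barrier of this step is 8.7 kcal/mol in the gas phase, 9.7 kcal/mol in a conductor-like polarizable continuum model of toluene: a change of +1.0 kcal/mol. Looking at all 345 counted steps of this class, the median of the shifts is +1.0 kcal/mol, and +0.5 kcal/mol to +1.2 kcal/mol is the span of eight in ten; this step, itself counted, lies within that span. As for a further step of this class, the estimate of the barrier in the conductor-like model of toluene is the value in the gas phase plus 1.0 kcal/mol, in most cases within 0.5 kcal/mol (so far does the span reach from its median); the margin speaks of the shift alone and leaves open whether the continuum model is right. For the step at hand, 8.7 kcal/mol plus 1.0 kcal/mol gives 9.7 kcal/mol, the very value computed in the conductor-like model of toluene, to the tenth; with nothing added the gap would be 1.0 kcal/mol.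

How often such an estimate holds was counted on some computed cases of the class; for further cases it may hold less often.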